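Student: Which bonds have to be made and broken in `COC[C@@H]1C[C@H:8]2[CH:9]=[N:7][C@@H:2]1[N:6]=[N:4]2>>COC[C@@H]1C[CH:8]=[CH:9][N:7]=[CH:2]1.[N:4]#[N:6]`?

Tutor: The bonds that break are C8-N4 and N6-C2, and every bond made joins atoms already joined on the left. The step drawn here, read from left to right, is a retro-Diels-Alder loss of dinitrogen from the bicyclic adduct of an azine and an alkene. The left side is one molecule, a bicycle with C8 and C2 as bridgeheads and three bridges of two atoms each between them. One bridge is C9 and N7, double-bonded to each other, with C9 on C8 and N7 on C2. The second is N4 and N6, also double-bonded, with N4 on C8 and N6 on C2. The third is a methylene on C8 and, on C2, a ring carbon that carries the methoxymethyl group. The right side is two molecules. One is dinitrogen, from N4 and N6, where N4-N6 rises to a triple bond. The other is a six-membered ring with N7 as its one nitrogen, where C8-C9 rises to a double bond, C2-N7 rises to a double bond and N7-C9 drops to a single bond. C8 and C2 each carry one hydrogen on both sides, and both are drawn as stereocentres on the left only.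

By reaction energy is meant the difference between the separate, relaxed molecules of the two sides; electronic energies in the gas phase are used throughout; the geometries come from B3LYP-D3(BJ)/def2-SVP and stay the same at both levels. This step's reaction energy is -34.9 kcal/mol at M06-2X/def2-TZVP and -33.1 kcal/mol at ωB97M-V/def2-TZVP; that is a shift of +1.8 kcal/mol. Among the 538 steps counted for this class, the shift has a median of +2.1 kcal/mol, eight of ten from +1.8 kcal/mol to +2.5 kcal/mol; this step is among those counted and lies at the lower end of that span. For a further step of this class, the class's rule gives that step's reaction energy at ωB97M-V/def2-TZVP as the one at M06-2X/def2-TZVP plus 2.1 kcal/mol; 0.4 kcal/mol is the margin, as far as that span reaches from the median; such a margin covers the move from one level to the other and says nothing of the error left at the second. This step by the rule: -34.9 kcal/mol plus 2.1 kcal/mol comes to -32.8 kcal/mol, where ωB97M-V/def2-TZVP gives -33.1 kcal/mol, a gap of 0.3 kcal/mol, inside the margin.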